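`CCOc1cccc[n:2]1.COC[CH2:5][Br:8]`

Let us take our time with the drawing and read it group by group. N2 is the ring nitrogen of `CCOc1cccc[n:2]1`, and it carries no hydrogen. The ring carbon next to N2 bears an ethoxy group, joined through its oxygen. C5 is a methylene carbon in `COC[CH2:5][Br:8]`, and it holds Br8. The other neighbour of C5 is a further methylene carbon, and that one carries a methoxy group. So each partner has an ether oxygen somewhere in it, and neither of those oxygens is a reacting atom.

Now the whole step on the board: `CCOc1cccc[n:2]1.COC[CH2:5][Br:8]>>CCOc1cccc[n+:2]1[CH2:5]COC.[Br-:8]`. The step drawn here, read from left to right, is a Menshutkin-type alkylation of an azine at nitrogen by an alkyl halide. Two bonds change: N2-C5 forms and C5-Br8 breaks. The left side holds two neutral molecules. The right side holds a ring with a formal positive charge on N2, and Br8 stands alone as bromide with a formal negative charge. In the drawn cation, N2 bears the new chain and the ring carbon next to it still bears the ethoxy group. The ethoxy and methoxy groups appear unchanged on both sides of the arrow.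

We should agree on what our numbers mean, so let us write that in the corner of the board. Unless something else is named, an energy here is an electronic energy at B3LYP-D3(BJ)/ma-def2-SVP (with p functions on hydrogen) in a conductor-like polarizable continuum model of acetonitrile, and a barrier is counted from the complex of the two partners; the geometries were optimised in that medium too. By bond order is meant the Wiberg bond order in the IAO basis. The path runs in one stage.

C5 is the carbon that trades Br8 for N2, so that is where we keep our eyes. Where does the transition state lie? The transition state lies at 42% of the stretch of the path in which the bonds change. Here we read the two bonds at C5, N2-C5 and C5-Br8. 42% into the stretch of the path in which the bonds change, the electronic energy at B3LYP-D3(BJ)/ma-def2-SVP (with p functions on hydrogen) in a conductor-like polarizable continuum model of acetonitrile stands at 15.7 kcal/mol above the complex of the two partners; N2-C5 is 2.24 Å long (bond order 0.27), C5-Br8 is 2.48 Å long (0.50). How far have the bond changes come there? Judged by how far the bond changes have come at the transition state, 38% on average (under 40% early, over 60% late), the transition state is early; the per cent of the stretch says where it lies on the way, which is another measure. And how high is this saddle point? The calculation finds a 15.7 kcal/mol barrier in electronic energy above the complex of the two partners at B3LYP-D3(BJ)/ma-def2-SVP (with p functions on hydrogen) in a conductor-like polarizable continuum model of acetonitrile. Beside it stands a 20.1 kcal/mol barrier in electronic energy above the complex of the two partners at ωB97M-V/def2-TZVP//B3LYP-D3(BJ)/ma-def2-SVP (with p functions on hydrogen) in a conductor-like polarizable continuum model of acetonitrile.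

Now the other side of the saddle, with our eyes on N2 and Br8 around C5. 98% into the stretch of the path in which the bonds change, the electronic energy at B3LYP-D3(BJ)/ma-def2-SVP (with p functions on hydrogen) in a conductor-like polarizable continuum model of acetonitrile stands at 9.8 kcal/mol below the complex of the two partners; N2-C5 is 1.64 Å long (bond order 0.85), C5-Br8 is 3.01 Å long (0.04). At 98% of that stretch the path is not yet at its end: the energy there lies 13.0 kcal/mol above the minimum at the product end of the path. Between the two ends of the step lies a reaction energy of -22.8 kcal/mol in electronic energy between the minima at the two ends of the path at B3LYP-D3(BJ)/ma-def2-SVP (with p functions on hydrogen) in a conductor-like polarizable continuum model of acetonitrile.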